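How high does the energy stand at the saddle point of a step in which exactly one bond forms and one bond breaks? The reaction is `[C@H]1(CC[C@@H](c2c[nH]c3ccc(cc23)C#N)C1)[N:9](Cc1ccccc1)C.[CH3:6][Br:2]>>c1ccccc1C[N+:9]([CH3:6])([C@H]1C[C@H](c2c3c([nH]c2)ccc(C#N)c3)CC1)C.[Br-:2]`. The change drawn is a substitution of halide by a tertiary amine.

The structures come first. In the substrate, N9 bears three carbon groups: a methyl group, a benzyl group and a ring carbon. That ring has five members, and another of its carbons carries an indole that bears a cyano group. In the bromomethane, C6 bears three hydrogens and Br2. N9-C6 forms and C6-Br2 breaks. In the product N9 bears four carbon groups and a formal positive charge, and Br2 is a bromide ion. The indole and its cyano group are drawn unchanged on both sides.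

How long are N9-C6 and C6-Br2 at the saddle? What bond orders do they have there? Which of the two partners gives up charge, and which takes it up?

GFN2-xTB gave both the charges and the Wiberg bond orders. The calculation places C6-Br2 at 1.94 Å at the start of the path. Beside it stand lengths of 1.94 Å for N9-C6 and 2.47 Å for C6-Br2 at the saddle point. For the new bond, the computed structures add N9-C6 at 1.50 Å in the path's last minimum. The two changing bonds carry a bond order of 0.39 for N9-C6 in the transition state and a bond order of 0.55 for C6-Br2. As for the charge, the substrate has given up charge at the transition state, and the bromomethane has taken up charge at the transition state.

That leaves the opening question, the height of the saddle point. Both geometries and energies come from a neural network potential, OrbMol v2. The measure is gas-phase electronic energy, from the two partners' complex, unless said otherwise. For this step the calculation shows a barrier of 25.1 kcal/mol. One starting conformer underlies the barrier. The potential imitates ωB97M-V with def2-TZVPD.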